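The bonds that have to be made and broken can be read from the step as drawn, `CO[B:1](OC)[CH2:3][C:4](c1ccc(C#N)cc1)=[O:9]>>CO[B:1](OC)[O:9][C:4](c1ccc(C#N)cc1)=[CH2:3]`: B1-O9 forms and B1-C3 breaks. These are the two bonds drawn as gained or lost, and boron is an end of both. In the reactant, B1 carries three substituents, two methoxy groups and the methylene carbon C3, and C3 is joined to the carbonyl carbon C4. O9 is the carbonyl oxygen, doubly bonded to C4 and bonded to no other atom. C4 also bears a benzene ring, and the cyano group stands on that ring at the position opposite C4.

Read along the chain B1, C3, C4, O9: it has four atoms, with boron at one end and the carbonyl oxygen at the other. In the product, the boron is attached at the oxygen end of what remains of that chain. Its three substituents are now all bound through oxygen: the two methoxy groups and O9. C3-C4 rises to a double bond, and C3 becomes a methylene end that keeps its two hydrogens. C4-O9 drops to a single bond, and O9 now links C4 to B1.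

Reactant and product are isomers: nothing enters or leaves, and every hydrogen stays on the carbon that holds it in the reactant. The two methoxy groups, the benzene ring and the cyano group appear in the same form on both sides of the arrow. Across the arrow, the boron group passes from the carbon end of the carbon-carbon-oxygen unit to its oxygen end, and the double bond of that unit passes from C4-O9 to C3-C4.

Each number in a solvent rests on single points at the gas-phase geometries, in electronic energy at B3LYP-D3(BJ)/def2-SVP, and is set against the gas phase; the barrier is counted from the minimum at the reactant end of the path; up to 0.5 kcal/mol counts as about the same. The calculation gives this step a barrier of 29.7 kcal/mol in the gas phase. Acetonitrile lowers the barrier by 1.7 kcal/mol in the conductor-like model and lowers it by 1.5 kcal/mol in SMD. Toluene lowers the barrier by 0.9 kcal/mol in the conductor-like model and lowers it by 0.5 kcal/mol in SMD: the second counts as about the same as in the gas phase. Acetonitrile leaves the barrier 0.8 kcal/mol below where toluene leaves it, both in the conductor-like model. By charge is meant the IAO charge. The labelled atoms are the boron B1, the methylene carbon C3, the carbonyl carbon C4 and the carbonyl oxygen O9: B1-O9 forms, B1-C3 breaks, C3-C4 rises to a double bond and C4-O9 drops to a single bond. Signs aside, the labelled atoms bear about as much charge at the transition state as at the reactant end of the path. Take 100 steps computed alike whose labelled atoms bear about as much charge, signs aside, at the transition state: acetonitrile in the conductor-like model lowers the barrier in 46 of them, leaves it about the same in 36 and raises it in 18; this step is among the 46 with the lower barrier; in SMD acetonitrile lowers this step's barrier.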